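`C[Si](C)(C)[C:2]1=[CH:5][CH:13]=[CH:12][CH2:6][CH2:1]1.Cl[C:3]#[CH:7]`

A trimethylsilyl group sits on C2, the ring carbon next to C1, and a chlorine sits on C3 of the alkyne, whose other carbon, C7, bears one hydrogen. The step as drawn is `C[Si](C)(C)[C:2]1=[CH:5][CH:13]=[CH:12][CH2:6][CH2:1]1.Cl[C:3]#[CH:7]>>C[Si](C)(C)[c:2]1[cH:5][cH:13][cH:12][cH:6][cH:1]1.Cl[CH:3]=[CH2:7]`. The step drawn here, read from left to right, is a transfer of two hydrogens from a cyclohexadiene to an alkyne, drawn as one step.

On the left stand a silyl-substituted cyclohexadiene and chloroacetylene; on the right stand trimethylsilylbenzene and chloroethene. The ring of the diene has six carbons, with double bonds between C2 and C5 and between C13 and C12. C1 and C6 are adjacent methylene carbons: C1 is bonded to C2, and C6 to C12. The product side has two new bonds, H1-C3 and H6-C7, and two bonds are gone, C1-H1 and H6-C6. H1 passes from C1 to C3, the carbon that bears chlorine, and H6 passes from C6 to C7. In chloroethene, C3 carries chlorine and the former H1, and C7 carries two hydrogens, one of them the former H6. C7-C3, a triple bond on the left, is a double bond on the right. C2-C5 and C13-C12, drawn double in the diene, and C1-C2, C6-C1, C6-C12 and C5-C13, drawn single there, are bonds of the benzene ring in the product, where C1 and C6 bear one hydrogen each.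

The energies are electronic, in the gas phase; a reaction energy is the difference between the separate, relaxed molecules of the two sides; both levels are run on one set of geometries, from B3LYP-D3(BJ)/def2-SVP. This step's reaction energy is -55.2 kcal/mol at M06-2X/def2-TZVP and -56.1 kcal/mol at ωB97M-V/def2-TZVP, a shift of -0.9 kcal/mol. For this class (46 counted steps), shifts run from -1.2 kcal/mol to -0.2 kcal/mol in eight cases of ten, with a median of -0.8 kcal/mol; this step is among those counted and lies inside that span. On a further step of the class, the reaction energy at ωB97M-V/def2-TZVP is estimated as the one at M06-2X/def2-TZVP less 0.8 kcal/mol, give or take 0.6 kcal/mol (how far that span reaches from its median); what the margin covers is the shift's spread among the counted steps, not the error of either level; a margin of more than half the median (0.6 kcal/mol on 0.8 kcal/mol) leaves the sign of the shift settled in eight cases of ten and its size open between -1.2 kcal/mol and -0.2 kcal/mol: what carries over is which way, not how far. On this step: -55.2 kcal/mol less 0.8 kcal/mol gives -56.0 kcal/mol; the calculation at ωB97M-V/def2-TZVP has -56.1 kcal/mol, a gap of 0.1 kcal/mol, inside the margin; taken over unchanged, the value at M06-2X/def2-TZVP would lie 0.9 kcal/mol from the one at ωB97M-V/def2-TZVP.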